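Start with the two molecules as drawn, and leave energies aside for a moment. The diene `FC(F)(F)/[CH:2]=[CH:5]/[CH:8]=[CH2:7]` carries a trifluoromethyl group on C2, and its other end, C7, is a bare methylene end. The dienophile `O=C/[CH:9]=[CH:4]/C(F)(F)F` carries a formyl group on C9 and a trifluoromethyl group on C4.

Which bonds can form? You have two ways to join the ends. In the ortho pairing, drawn here as `FC(F)(F)/[CH:2]=[CH:5]/[CH:8]=[CH2:7].O=C/[CH:9]=[CH:4]/C(F)(F)F>>O=C[C@H:9]1[C@H:2](C(F)(F)F)[CH:5]=[CH:8][CH2:7][C@@H:4]1C(F)(F)F`, C7-C4 and C2-C9 form. In the meta pairing, C7-C9 and C2-C4 form. Either way a ring of six atoms closes and C8-C5 rises to a double bond. C7-C8, C5-C2 and C4-C9 each drop to a single bond. Each pairing then comes in two shapes, exo and endo, named by the formyl group. That gives you four paths from the same two molecules: exo ortho, exo meta, endo meta and endo ortho.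

What could you expect from the structures alone? The forecaster reasoned that the trifluoromethyl group on C2 would leave the diene's largest occupied coefficient on C7. It reasoned that the formyl group would pull the dienophile's vacant orbital towards C4. The best match should then be C7 with C4, the ortho pairing. The forecaster thought that the meta pairing would force the two carbons bearing trifluoromethyl groups onto one forming bond, and that both meta barriers would stand above both ortho barriers. The forecaster expected that endo ortho would lie below exo ortho, with the formyl group able to interact with the bonds taking shape. It reasoned that the endo meta path would bring the two trifluoromethyl groups right over each other (not so: they approach gauche and end up trans, though they may still clash on the way), and that exo meta would lie below it.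

The level is ωB97M-V/def2-TZVP//B3LYP-D3(BJ)/def2-SVP in the gas phase and the energies are given in electronic energy, unless something else is named; a barrier is counted from the separated molecules. For the four barriers: the blind forecast that the barriers would rise in the order the endo ortho path, the exo ortho path, the exo meta path and the endo meta path holds as far as the calculation tells them apart: in rising order of the barrier in electronic energy above the separated molecules at ωB97M-V/def2-TZVP//B3LYP-D3(BJ)/def2-SVP in the gas phase: the endo ortho path, 13.9 kcal/mol; the exo ortho path, 15.2 kcal/mol; the exo meta path, 17.1 kcal/mol, and the endo meta path, 18.0 kcal/mol, about the same.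

Now go to the saddle points. Charges are IAO charges and bond orders are Wiberg bond orders in the IAO basis, at B3LYP-D3(BJ)/def2-SVP. What do the new bonds look like there? The exo ortho path shows C7-C4 at 2.07 Å and C2-C9 at 2.50 Å at the transition state of the exo ortho path, and at the transition state of the exo ortho path, C2-C9 is less advanced than C7-C4. The endo ortho path shows C7-C4 at 2.12 Å and C2-C9 at 2.46 Å at the transition state of the endo ortho path, and at the transition state of the endo ortho path, C7-C4 is further along than C2-C9. Take the meta paths next. C2-C4 at the transition state of the exo meta path, 2.14 Å, is shorter than C7-C9, 2.40 Å. C2-C4 at the transition state of the endo meta path, 2.22 Å, is shorter than C7-C9, 2.32 Å. And where do these saddle points stand along their paths? The transition state is early in all four paths.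

Now put the two ortho paths side by side. The barrier in electronic energy above the separated molecules at ωB97M-V/def2-TZVP//B3LYP-D3(BJ)/def2-SVP in the gas phase of the endo ortho path lies 1.3 kcal/mol below that of the exo ortho path. The endo ortho path is favoured over the exo ortho path, of the paths computed. What about the meta paths? The barrier in electronic energy above the separated molecules at ωB97M-V/def2-TZVP//B3LYP-D3(BJ)/def2-SVP in the gas phase of the exo meta path lies 3.2 kcal/mol above that of the endo ortho path. On the endo side, the barrier in electronic energy above the separated molecules at ωB97M-V/def2-TZVP//B3LYP-D3(BJ)/def2-SVP in the gas phase of the endo meta path lies 4.1 kcal/mol above that of the endo ortho path.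

Last, turn to the products. In rising order of the reaction energy in electronic energy between the separate, relaxed molecules of the two sides at ωB97M-V/def2-TZVP//B3LYP-D3(BJ)/def2-SVP in the gas phase: the exo ortho path, -48.6 kcal/mol, and the endo ortho path, -47.9 kcal/mol, about the same; the endo meta path, -46.8 kcal/mol, and the exo meta path, -45.9 kcal/mol, about the same. Does the reaction energy go along with the barrier here?

Among the four paths, in every pair that differs in both, the lower barrier in electronic energy above the separated molecules at ωB97M-V/def2-TZVP//B3LYP-D3(BJ)/def2-SVP in the gas phase goes with the lower reaction energy between the separate, relaxed molecules of the two sides; in one further pair the barrier differs though the reaction energy does not.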